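Notes to self, start with the drawing. The ethoxycarbonyl member is `[N-:8]=[N+:7]=[O:2].CCOC(=O)[C:9]1=[CH:3]CCCC1>>CCOC(=O)[C@@:9]12CCCC[C@@H:3]1[N:8]=[N:7][O:2]2`. The acetoxymethyl member is `[N-:8]=[N+:7]=[O:2].CC(=O)OC[C:9]1=[CH:3]CCCC1>>CC(=O)OC[C@@:9]12CCCC[C@@H:3]1[N:8]=[N:7][O:2]2`. In both, the same three-atom partner `[N-:8]=[N+:7]=[O:2]` adds across the ring double bond. Its oxygen end O2 goes to C9 and its nitrogen end N8 goes to C3. C3 carries one hydrogen and two ring neighbours in both drawings. C9 carries the group that varies. The ethoxycarbonyl group puts its carbonyl carbon straight on C9. The acetoxymethyl group puts a methylene there, and the acetate oxygen sits on that methylene. Nothing else differs between the two drawings. The one change sits right on an atom that gains a bond. O2-C9 forms, N8-C3 forms, and C9-C3 and O2-N7 each drop to a single bond. The product has a new five-membered ring fused to the six-membered one.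

From these structures the forecaster reasoned that electron flow from the alkene into the partner would govern the addition. It reasoned that the acetoxymethyl group would behave as a plain alkyl group and would strengthen that flow. The forecaster expected the ester group on C9 to weaken that flow. It also expected the ester to give up its conjugation with the double bond as C9 rehybridizes. The forecaster concluded that the acetoxymethyl member would have the lower barrier, and it guessed a size for the gap.

Energies are given in electronic energy at ωB97M-V/def2-TZVP//B3LYP-D3(BJ)/def2-SVP in the gas phase and a barrier is counted from the separated molecules, unless something else is named. The blind forecast that the acetoxymethyl member would have the lower barrier holds: the barrier in electronic energy above the separated molecules at ωB97M-V/def2-TZVP//B3LYP-D3(BJ)/def2-SVP in the gas phase for the acetoxymethyl member, 29.1 kcal/mol, is lower than that for the ethoxycarbonyl member, 30.5 kcal/mol. As for the size, the blind forecast of 2.0 kcal/mol for the gap by which the acetoxymethyl member would lie below the other, both barriers taken in electronic energy above the separated molecules at ωB97M-V/def2-TZVP//B3LYP-D3(BJ)/def2-SVP in the gas phase, came out 0.6 kcal/mol too large, which counts as a hit. As one difference within the pair, the barrier in electronic energy above the separated molecules at ωB97M-V/def2-TZVP//B3LYP-D3(BJ)/def2-SVP in the gas phase of the ethoxycarbonyl member lies 1.4 kcal/mol above that of the acetoxymethyl member. The geometry method gives its own pair of barriers: the barrier in electronic energy above the separated molecules at B3LYP-D3(BJ)/def2-SVP in the gas phase for the ethoxycarbonyl member, 25.3 kcal/mol, is higher than that for the acetoxymethyl member, 23.3 kcal/mol.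

Now the two transition states, one bond at a time. Bond orders are Wiberg bond orders in the IAO basis and charges are IAO charges, at B3LYP-D3(BJ)/def2-SVP. The group varies on C9. The bond to look at next is O2-C9. The calculation has lengths of 2.12 Å for O2-C9 and 1.92 Å for N8-C3 at the transition state of the ethoxycarbonyl member. The other member has lengths of 2.10 Å for O2-C9 and 2.00 Å for N8-C3 at the transition state of the acetoxymethyl member. The two members are about the same in the O2-C9 distance, the charge on O2 and the charge on N8, all at the transition state. Now the other forming bond, at C3. N8-C3 at the transition state of the ethoxycarbonyl member, 1.92 Å, is shorter than that bond at the transition state of the acetoxymethyl member, 2.00 Å. Within the ethoxycarbonyl member, at the transition state of the ethoxycarbonyl member, O2-C9 is less advanced than N8-C3. The transition state is central in both members.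

Next the charges on the two alkene carbons, C9 and then C3. The charge on C9 at the transition state of the ethoxycarbonyl member, 0.02 e, is more negative than that at the transition state of the acetoxymethyl member, 0.07 e. At C3 the two members show -0.10 e on C3 at the transition state of the ethoxycarbonyl member and -0.12 e on C3 at the transition state of the acetoxymethyl member. Now the product side of each step: the reaction energy in electronic energy between the separate, relaxed molecules of the two sides at ωB97M-V/def2-TZVP//B3LYP-D3(BJ)/def2-SVP in the gas phase for the acetoxymethyl member, -12.3 kcal/mol, is lower than that for the ethoxycarbonyl member, -7.9 kcal/mol.

Does the N8-C3 distance at the transition state go along with the barrier here?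

In this pair the lower barrier in electronic energy above the separated molecules at ωB97M-V/def2-TZVP//B3LYP-D3(BJ)/def2-SVP in the gas phase goes with the longer N8-C3 distance at the transition state.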